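Straight from the drawing, `[CH:3]#[N+:8][NH-:6].N#CC[N:7]=[CH2:2]>>N#CC[N:7]1[CH:3]=[N:8][NH:6][CH2:2]1`: hydrogen is the one substituent on C3 and on N6, and a cyanomethyl group sits on N7. As drawn, from left to right, this step is a 1,3-dipolar cycloaddition of a nitrile imine to an imine. In the nitrile imine `[CH:3]#[N+:8][NH-:6]` the chain runs from C3 through N8 to N6, with a triple bond C3-N8, the formal plus on N8 and the formal minus on N6. The imine `[CH2:2]=[N:7]CC#N` has a methylene end, C2, double-bonded to N7. Two bonds form: C3-N7 closes at one end of the chain and N6-C2 at the other. C3-N8 is a double bond in the product `N#CC[N:7]1[CH:3]=[N:8][NH:6][CH2:2]1`, and N7-C2 drops to a single bond. That product is a five-membered ring of N7, C3, N8, N6 and C2, and it carries no formal charges. Barriers are told in electronic energy, at B3LYP-D3(BJ)/def2-SVP; barriers are heights above the separated molecules; the structures are the gas-phase ones throughout, and a solvent model is laid on them in single-point calculations. For this step a barrier of 5.1 kcal/mol in a conductor-like polarizable continuum model of acetonitrile stands beside one of 3.9 kcal/mol in the SMD (solvation model based on density) continuum model of acetonitrile, and the shift is -1.2 kcal/mol. Taking the 38 counted steps of the class together, the shift of the barrier has -0.9 kcal/mol as its median and -1.5 kcal/mol to -0.3 kcal/mol as the span of eight in ten; this step, itself counted, lies within that span. Turning to a further step of this class, the barrier in the SMD model of acetonitrile is estimated as the one in the conductor-like model of acetonitrile less 0.9 kcal/mol; the margin on that is 0.6 kcal/mol, the span's greatest distance from the median; such a margin leaves each model's own error aside; more than half of the median shift is margin here (0.6 kcal/mol of 0.9 kcal/mol): the direction carries to a further step, the size much less so. For the step at hand, 5.1 kcal/mol less 0.9 kcal/mol gives 4.2 kcal/mol, beside 3.9 kcal/mol computed in the SMD model of acetonitrile, so that 0.3 kcal/mol lies between the two, inside the margin; the barrier in the conductor-like model of acetonitrile, left as it is, lies 1.2 kcal/mol from the value computed in the SMD model of acetonitrile.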